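Question: for `C[CH3:2].N=[C:6]=[N+:1]=[CH-:3]>>[H]/N=[CH:6]\[N:1]=[CH:3]/[CH2:2]C`, follow the changing bonds along the reaction path, locate the transition state, and give the height of the barrier.

Answer. Start with the groups around the reacting atoms. In `C[CH3:2]`, C2 is a methyl carbon that carries the other methyl group and the hydrogen H2. In `N=[C:6]=[N+:1]=[CH-:3]`, C3 is a terminal carbon with one hydrogen and a formal negative charge, and it is drawn with a double bond to N1, which bears the formal positive charge. N1 is in turn drawn with a double bond to C6, and C6 carries a terminal imine nitrogen with its own hydrogen. In the product `[H]/N=[CH:6]\[N:1]=[CH:3]/[CH2:2]C`, C2 is attached to C3, the former H2 stands on C6, and both formal charges are gone.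

The bond changes can be read off directly. C2-H2 breaks. C6-H2 forms, and C2-C3 forms. C6-N1 drops to a single bond. The ethane unit is thus split between the two carbon atoms that flank N1: the hydrogen goes to one of them and the ethyl group goes to the other.

What remains open? Where do the atoms stand, and what is the energy, near the start of the stretch in which the bonds change? Does the change run through one stage or several? Where does the transition state lie, and which of the two new bonds has come further there? How high is the barrier? What is left to do near the product end?

Two conventions apply throughout: charges are IAO charges and bond orders are Wiberg bond orders in the IAO basis, and the level is B3LYP-D3(BJ)/def2-SVP in the gas phase and the energies are given in electronic energy, unless something else is named; a barrier is counted from the complex of the two partners.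

Near the reactant end, look at the distance from H2 to C6 and from C2 to C3: 2% into the stretch of the path in which the bonds change, the electronic energy at B3LYP-D3(BJ)/def2-SVP in the gas phase stands at 15.2 kcal/mol above the complex of the two partners; C2-C3 is 2.82 Å long (bond order 0.03), C6-H2 is 1.83 Å long (0.06), C2-H2 is 1.09 Å long (0.90).

On the course of the change as a whole, along the path the bonds change in one stage. As for the top of the path, the transition state comes at 32% of the stretch of the path in which the bonds change, and judged by how far the bond changes have come, the transition state is central. Comparing the two new bonds there, C6-H2 is further along than C2-C3 at the transition state.

For the height of that top, the calculation finds a 29.5 kcal/mol barrier in electronic energy above the complex of the two partners at B3LYP-D3(BJ)/def2-SVP in the gas phase. On the same geometries, the second method gives a 32.7 kcal/mol barrier in electronic energy above the complex of the two partners at ωB97M-V/def2-TZVP//B3LYP-D3(BJ)/def2-SVP in the gas phase.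

What remains is the product end, where the length of the new carbon-carbon bond is the thing to inspect: 95% into the stretch of the path in which the bonds change, the electronic energy at B3LYP-D3(BJ)/def2-SVP in the gas phase stands at 21.7 kcal/mol below the complex of the two partners; C2-C3 is 1.95 Å long (bond order 0.87), C6-H2 is 1.09 Å long (0.90), C2-H2 is 2.00 Å long (0.02).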